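`C1CC1[C:4](/[CH:1]=[CH:9]\[CH:3]=[CH2:5])=[CH2:6]>>C1CC1[C:4]1=[CH:1][CH:9]=[CH:3][CH2:5][CH2:6]1`

`c1ccc(O[C:4](/[CH:1]=[CH:9]\[CH:3]=[CH2:5])=[CH2:6])cc1>>c1ccc(O[C:4]2=[CH:1][CH:9]=[CH:3][CH2:5][CH2:6]2)cc1`

The pair shown is made of two reactions of a single class: from left to right as drawn, a 6 pi electrocyclic ring closure each time.

The single change between the two structures is the group on C4: the cyclopropyl member carries a cyclopropyl group there, the phenoxy member a phenoxy group. On the left-hand side of each reaction stands an open chain of six carbons, running C6, C4, C1, C9, C3, C5, with three double bonds and a methylene carbon at each end. On the right-hand side stands a six-membered carbon ring built from those six atoms, with two double bonds. The right-hand side has one new bond, between the two chain ends: C5-C6 forms and closes the ring. Each of C4-C6, C9-C1 and C5-C3 drops to a single bond, and each of C1-C4 and C3-C9 rises to a double bond. The group stands directly on C4, an atom whose bonds change, on both sides of each reaction. C4 is bonded to C6, so the group is one atom away from the new bond. In the cyclopropyl member, a carbon of the three-membered ring is the atom bonded to C4. In the phenoxy member, that atom is the oxygen, which carries the phenyl ring.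

A difference of 1.0 kcal/mol or less is too close to call; above that, the lower reaction energy is the more negative or less positive one; at neither level is a structure relaxed again: reactants and products stand as optimised at B3LYP-D3(BJ)/def2-SVP; right-hand side less left-hand side, taken between the reactant and the product, each at its lowest located minimum: that is either member's reaction energy; only the level changes; the reaction energies stay electronic and in the gas phase. At B3LYP/def2-SVP, -19.6 kcal/mol is computed as the reaction energy of the cyclopropyl member, -17.8 kcal/mol as that of the phenoxy member; the two differ by 1.8 kcal/mol, with the cyclopropyl member the lower. The reaction energies at B3LYP-D3(BJ)/def2-SVP are -20.2 kcal/mol (the cyclopropyl member) and -19.0 kcal/mol (the phenoxy member), so that the cyclopropyl member lies 1.2 kcal/mol lower. The difference, the phenoxy member's reaction energy less the cyclopropyl member's, is itself a reaction energy: that of a formal exchange, the phenoxy member's reaction run forwards and the cyclopropyl member's run backwards. The step from B3LYP/def2-SVP to B3LYP-D3(BJ)/def2-SVP changes the reaction energy of the cyclopropyl member by -0.6 kcal/mol and that of the phenoxy member by -1.2 kcal/mol; the difference reads +1.8 kcal/mol at B3LYP/def2-SVP and +1.2 kcal/mol at B3LYP-D3(BJ)/def2-SVP and so changes by 0.6 kcal/mol. The count for this class covers 108 pairs built from 88 reactions: one reaction energy shifts by 1.0 kcal/mol and a pair's difference by 0.4 kcal/mol (median sizes); in eight pairs out of ten the difference changes by 1.0 kcal/mol at most; of 78 pairs with a lower member at B3LYP/def2-SVP, that member is still the lower at B3LYP-D3(BJ)/def2-SVP in 75, the other one in none, and the call is too close in 3; this pair was itself counted. For a pair of the class that was not counted, no correction is applied: the difference at B3LYP/def2-SVP is taken over at B3LYP-D3(BJ)/def2-SVP, and eight times out of ten that misses by 1.0 kcal/mol or less; the ranking is kept in 75 of 78 ranked pairs; one reaction energy alone shifts by 1.0 kcal/mol in the median, at least double the 0.4 kcal/mol of a difference; the accuracy of either level is not what these counts test. This pair's own difference changes by 0.6 kcal/mol between the two settings, within the rule's 1.0 kcal/mol; at B3LYP/def2-SVP as at B3LYP-D3(BJ)/def2-SVP, the lower reaction energy belongs to the cyclopropyl member.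

How often such an estimate holds was counted on some computed cases of the class; for further cases it may hold less often.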